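`C[CH:5]=[CH2:9].[H]/N=[CH:4]\[NH2:6]`

Six atoms make up the ring in which the bonds change at the saddle point: C4, H4, C5, C9, H6 and N6. The two molecules that bring them are `C[CH:5]=[CH2:9]` and `[H]/N=[CH:4]\[NH2:6]`.

What does each molecule contribute? The alkene gives its two doubly bonded carbons, C5 with the methyl group and the methylene end C9. The other molecule gives the carbon C4 with its hydrogen H4, and the neighbouring nitrogen N6 with its hydrogen H6.

Which bonds have to change to reach `C[CH2:5][CH3:9]` and `N=[C:4]=[NH:6]`? H4 is handed from carbon to carbon: C4-H4 breaks and C5-H4 forms. H6 is handed from nitrogen to carbon: N6-H6 breaks and C9-H6 forms. Two hydrogens thus cross from one molecule to the other in the same step. In the alkene, C5-C9 drops to a single bond. In the molecule that gives up the hydrogens, N6-C4 rises to a double bond, so that C4 ends up doubly bonded to both of its nitrogens.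

Where do the structures come from? The saddle point and the minima on both sides were optimised at B3LYP-D3(BJ)/def2-SVP; every other level named below is a single point on those structures. As for the convention, what follows is electronic energy at B3LYP-D3(BJ)/def2-SVP in the gas phase wherever nothing else is named, with each barrier counted from the separated molecules.

How high is the saddle point at the level of the geometries, and where do the products lie? The optimised structures yield a barrier in electronic energy above the separated molecules at B3LYP-D3(BJ)/def2-SVP in the gas phase that comes to 45.9 kcal/mol. For the step as a whole the calculation finds a reaction energy of -9.5 kcal/mol in electronic energy between the separate, relaxed molecules of the two sides at B3LYP-D3(BJ)/def2-SVP in the gas phase.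

What remains when the dispersion term is left out? The result is a barrier in electronic energy above the separated molecules at B3LYP/def2-SVP//B3LYP-D3(BJ)/def2-SVP in the gas phase that comes to 50.2 kcal/mol. Put as a shift, at B3LYP-D3(BJ)/def2-SVP, in electronic energy, the D3(BJ) dispersion term lowers the barrier, counted from the separated molecules, by 4.3 kcal/mol. The products then come with a reaction energy of -9.6 kcal/mol in electronic energy between the separate, relaxed molecules of the two sides at B3LYP/def2-SVP//B3LYP-D3(BJ)/def2-SVP in the gas phase.

What does the next level in the series give for the same step? Here the single points lead to a barrier in electronic energy above the separated molecules at M06-2X/def2-TZVP//B3LYP-D3(BJ)/def2-SVP in the gas phase that comes to 54.5 kcal/mol. Against the level of the geometries, in electronic energy in the gas phase, the change from B3LYP-D3(BJ)/def2-SVP to M06-2X/def2-TZVP//B3LYP-D3(BJ)/def2-SVP raises the barrier, counted from the separated molecules, by 8.6 kcal/mol. The two sides are separated by a reaction energy of -8.9 kcal/mol in electronic energy between the separate, relaxed molecules of the two sides at M06-2X/def2-TZVP//B3LYP-D3(BJ)/def2-SVP in the gas phase.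

And the remaining level? Its single points have a reaction energy of -8.4 kcal/mol in electronic energy between the separate, relaxed molecules of the two sides at ωB97M-V/def2-TZVP//B3LYP-D3(BJ)/def2-SVP in the gas phase. For the saddle point they have a barrier in electronic energy above the separated molecules at ωB97M-V/def2-TZVP//B3LYP-D3(BJ)/def2-SVP in the gas phase that comes to 55.1 kcal/mol. Set beside the starting value, in electronic energy in the gas phase, the change from B3LYP-D3(BJ)/def2-SVP to ωB97M-V/def2-TZVP//B3LYP-D3(BJ)/def2-SVP raises the barrier, counted from the separated molecules, by 9.3 kcal/mol.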